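Which bonds have to be made and broken here? Take the reaction as drawn, `CC(=O)OCC[S:3][O:4][CH2:8][C:6]#[CH:7]>>CC(=O)OCC[S@:3]([CH:7]=[C:6]=[CH2:8])=[O:4]`, and you see that C7-S3 has to form and C8-O4 has to break. The step drawn here, read from left to right, is a [2,3]-sigmatropic rearrangement of a propargylic sulfenate to an allenyl sulfoxide.

What exactly is the reactant? You have a divalent sulfur, S3, with two single bonds: one to O4 and one to a two-carbon chain. That chain ends in an oxygen carrying an acetyl group, which makes this end of the molecule an acetate ester. None of the bonds of that ester change in this step. O4 links S3 to the methylene carbon C8. C8 is bonded to C6, and C6 is joined by a triple bond to C7, the terminal carbon.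

What sits at the reacting atoms? C8 bears two hydrogens, C7 bears one, and C6 and O4 bear none. S3 bears the chain. Now go along the row S3, O4, C8, C6, C7. Its two ends, S3 and C7, are the atoms that become bonded, and at the saddle point these reacting atoms form a ring of five atoms.

Which other bonds change? Three of them, all in their order: C6-C8 rises to a double bond, O4-S3 rises to a double bond, and the triple bond C7-C6 drops to a double bond.

What is new in the product, `[CH2:8]=[C:6]=[CH:7][S@:3](=[O:4])CCOC(C)=O`? An allene unit runs from C7 through C6 to the methylene end C8. S3 now bears the doubly bonded O4, C7 and the chain, and it is drawn as a stereocentre.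

Electronic energies in the gas phase, barriers from the reactant at its lowest located minimum; both levels on geometries from B3LYP-D3(BJ)/def2-SVP. This step's barrier is 25.5 kcal/mol at M06-2X/def2-TZVP and 24.1 kcal/mol at ωB97M-V/def2-TZVP: it moves by -1.4 kcal/mol. The class's own record, 66 steps computed alike: a median move of -1.8 kcal/mol, eight of ten from -2.5 kcal/mol to -1.5 kcal/mol: this step lies over the upper end of that span. What to allow for on a next step of this class computed alike: 0.7 kcal/mol around the barrier at M06-2X/def2-TZVP with the class's median added, as in eight of ten or more of these steps. For this step too the sum came within the allowance: 23.7 kcal/mol, 0.4 kcal/mol from its barrier at ωB97M-V/def2-TZVP; the allowance is the longer of the span's two sides, so a step beyond the span's nearer end can still lie within the allowance; taken as it is, the barrier at M06-2X/def2-TZVP misses that at ωB97M-V/def2-TZVP by 1.4 kcal/mol; this step is itself among the 66 steps counted.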